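The bonds to make and break, by atom label, start from `CO[C:4]1=[C:10](C)[C@@H:9]2[CH:5]=[C:1](C)[C@H:11]1[O:7][C:8]2=O>>CO[c:4]1[cH:11][c:1](C)[cH:5][cH:9][c:10]1C.O=[C:8]=[O:7]`. The step drawn here, read from left to right, is a retro-Diels-Alder loss of carbon dioxide from the bicyclic adduct of a 2-pyrone and an alkyne. Two bonds break, C9-C8 and C11-O7, and no new bond forms between atoms that were apart. The adduct has a six-membered carbon ring running C4, C10, C9, C5, C1, C11, with double bonds C10-C4 and C5-C1. Bridging that ring from C9 to C11 is a lactone link, C8 and O7, with C8 carrying a carbonyl oxygen. C9 and C11 are the bridgeheads, and each bears one hydrogen. C4 carries the methoxy group, and C10 and C1 each carry a methyl group. Leaving the bridge, C8 and O7 become carbon dioxide, and O7-C8 rises to a double bond. The six ring carbons become the benzene ring of the product, a methoxy dimethylbenzene, where C10 and C1 are para to each other. In that ring C9-C5, C9-C10, C1-C11 and C11-C4 gain double-bond character. The zero of every barrier is the reactant at its lowest located minimum; nothing was optimised in a solvent model: the gas-phase geometries are kept, and the energy in such a model is computed on them as they are; one level serves throughout, B3LYP-D3(BJ)/def2-SVP, and the energies are electronic. In the gas phase this step's barrier is 15.6 kcal/mol; in a conductor-like polarizable continuum model of acetonitrile it is 13.5 kcal/mol, and the shift is -2.1 kcal/mol. In the class as counted, 367 steps, the shifts centre on a median of -1.0 kcal/mol, with eight of ten inside -1.8 kcal/mol to -0.2 kcal/mol; this step, itself counted, lies below that span. With a further step of the class in view, take 1.0 kcal/mol off the value in the gas phase, and the result estimates that step's barrier in the conductor-like model of acetonitrile; the margin that goes with the estimate is 0.8 kcal/mol, the farthest that the span runs from its median; the margin speaks of the shift alone and leaves open whether the continuum model is right; the margin of this class is larger than half of its median shift (0.8 kcal/mol against 1.0 kcal/mol): in eight of ten counted steps the barrier shifts the same way, by -1.8 kcal/mol at one end and -0.2 kcal/mol at the other. This step's barrier by the rule is 15.6 kcal/mol less 1.0 kcal/mol, which is 14.6 kcal/mol; the barrier computed in the conductor-like model of acetonitrile is 13.5 kcal/mol, so that 1.1 kcal/mol lies between the two, outside the margin; had nothing been taken off, 2.1 kcal/mol would lie between the two.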